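`C=C/[CH:9]=[CH:6]\[CH:1]=[CH:3]/[CH2:2]C1CCC1>>C=C[CH2:9]/[CH:6]=[CH:1]\[CH:3]=[CH:2]\C1CCC1`

`C=C/[CH:9]=[CH:6]\[CH:1]=[CH:3]/[CH2:2]OC(C)(C)C>>C=C[CH2:9]/[CH:6]=[CH:1]\[CH:3]=[CH:2]\OC(C)(C)C`

The pair shown is made of two reactions of a single class: each time, from left to right as drawn, a [1,5]-sigmatropic hydrogen shift.

The single change between the two structures is the group on C2: a cyclobutyl group, bound through a ring carbon, in the cyclobutyl member, and a tert-butoxy group, bound through its oxygen, in the tert-butoxy member. On the left-hand side of each reaction stands an open-chain triene in which C2 is a saturated carbon carrying H2 and the varied group, and the chain runs on through C3, C1, C6 and C9, with double bonds at C3-C1 and C6-C9 and a vinyl group on C9. On the right-hand side stands an isomeric open-chain triene in which C9 is the saturated carbon, carrying the former H2 and the vinyl group, and C2 is a double-bond carbon. In both members H2-C9 forms and H2-C2 breaks. C2-C3 rises to a double bond, C1-C6 rises to a double bond, C3-C1 drops to a single bond and C6-C9 drops to a single bond. On both sides the varied group is bonded directly to C2, an atom whose bonds change, and C9 lies four bonds away from it along the chain.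

Neither the kind of energy nor the level changes: each number is an electronic reaction energy at B3LYP-D3(BJ)/def2-SVP; lower means further towards the negative; at 1.0 kcal/mol or less apart, two reaction energies are too close to call; both reaction energies are defined alike: the difference between the reactant and the product, each at its lowest located minimum, with the left-hand side subtracted; structures are not part of the comparison: reactants and products are the gas-phase ones in both media.

In the gas phase the reaction energy of the cyclobutyl member is 4.9 kcal/mol and that of the tert-butoxy member -0.9 kcal/mol; the tert-butoxy member's reaction energy is the lower of the two, by 5.8 kcal/mol.

The cyclobutyl member's reaction energy in a conductor-like polarizable continuum model of acetonitrile amounts to 5.0 kcal/mol, the tert-butoxy member's to -1.3 kcal/mol: the tert-butoxy member is lower in reaction energy by 6.3 kcal/mol.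

The difference, the tert-butoxy member's reaction energy less the cyclobutyl member's, is itself a reaction energy: that of a formal exchange, the tert-butoxy member's reaction run forwards and the cyclobutyl member's run backwards.

On going from the gas phase to the conductor-like model of acetonitrile the reaction energy of the cyclobutyl member shifts by +0.1 kcal/mol, the one of the tert-butoxy member by -0.4 kcal/mol: the difference goes from -5.8 kcal/mol to -6.3 kcal/mol, a change of 0.5 kcal/mol.

For 206 counted pairs from 137 reactions of the class, a reaction energy shifts by 0.3 kcal/mol in the median, a difference by 0.3 kcal/mol (sizes only); eight in ten differences change by 0.8 kcal/mol at most; a lower member is named in the gas phase in 120 pairs; in the conductor-like model of acetonitrile that member stays lower in 91, gives way in none, and the call is too close in 29; this pair is one of the pairs counted for the class.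

In the case of one more pair from this class, take the difference as it stands in the gas phase and use that value in the conductor-like model of acetonitrile: eight pairs out of ten stay within 0.8 kcal/mol; the ranking is kept in 91 of 120 ranked pairs; for a single reaction energy the median shift, 0.3 kcal/mol, is not above the 0.3 kcal/mol by which a difference changes; the 0.8 kcal/mol reflects how the differences scatter, not how accurate the continuum model is.

This pair: a change of 0.5 kcal/mol in the difference, within the 0.8 kcal/mol that covers eight pairs in ten; and the tert-butoxy member keeps the lower reaction energy from the gas phase to the conductor-like model of acetonitrile.

How often such an estimate holds was counted on some computed cases of the class; for further cases it may hold less often.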